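The difluoromethyl member: `FC(F)C[C:7]#[CH:4].Cl[B:8](Cl)[Cl:9]>>FC(F)C/[C:7](=[CH:4]/[B:8](Cl)Cl)[Cl:9]`. The benzyl member: `c1ccc(CC[C:7]#[CH:4])cc1.Cl[B:8](Cl)[Cl:9]>>Cl[B:8](Cl)/[CH:4]=[C:7](/CCc1ccccc1)[Cl:9]`. Taken from left to right as drawn, each of the two reactions is a haloboration of an alkyne, boron and the halogen adding to one side over four centres.

The difluoromethyl member and the benzyl member share the same boron reagent and the same alkyne end. In each, the left-hand side holds boron trichloride, with its boron atom B8, and a terminal alkyne, with its terminal carbon C4 and its internal carbon C7. Cl9 is the chlorine of the three that is bonded to carbon on the right-hand side. That side holds one molecule in each reaction: an alkene with a dichloroboryl group on C4 and a chlorine on C7. Two bonds are new there, C4-B8 and C7-Cl9, and one is gone, B8-Cl9. C4-C7 is a triple bond on the left-hand side and a double bond on the right-hand side, where B8 and Cl9 stand cis across it. The changed group is the substituent on the methylene carbon attached to C7. In the difluoromethyl member, this is the difluoromethyl group, a carbon with two fluorines and one hydrogen. In the benzyl member, it is the benzyl group, a second methylene carbon joined to a phenyl ring. Each group sits further off on both sides of its reaction: one methylene carbon stands between it and C7.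

Two reaction energies within 1.0 kcal/mol of each other are too close to call; otherwise the more negative one is named as the lower; either member's reaction energy is a difference between the separate, relaxed molecules of the two sides: right-hand side less left-hand side; reactants and products keep the structures optimised at B3LYP-D3(BJ)/def2-SVP, at whichever level their energy is computed; only the level changes; the reaction energies stay electronic and in the gas phase. The reaction energies at B3LYP/def2-SVP are -17.1 kcal/mol (the difluoromethyl member) and -17.6 kcal/mol (the benzyl member); neither is named as the lower, since 0.5 kcal/mol is too close to call. At B3LYP-D3(BJ)/def2-SVP the difluoromethyl member shows a reaction energy of -23.1 kcal/mol, the benzyl member one of -25.5 kcal/mol: a difference of 2.4 kcal/mol, and the benzyl member lies lower. Run the benzyl member's reaction forwards and the difluoromethyl member's backwards, on paper: the energy of that exchange is the benzyl member's reaction energy less the difluoromethyl member's. The difluoromethyl member's reaction energy shifts by -6.0 kcal/mol between B3LYP/def2-SVP and B3LYP-D3(BJ)/def2-SVP; the benzyl member's shifts by -7.9 kcal/mol; the difference was -0.5 kcal/mol and becomes -2.4 kcal/mol: a change of 1.9 kcal/mol. The count for this class covers 52 pairs built from 61 reactions: the median shift of a reaction energy is 7.7 kcal/mol in size, the median change of a difference 0.5 kcal/mol; eight in ten differences change by 1.5 kcal/mol or less; of 28 pairs with a lower member at B3LYP/def2-SVP, that member is still the lower at B3LYP-D3(BJ)/def2-SVP in 24, the other one in none, and the call is too close in 4; the pairs counted for the class include this pair. For a pair of the class that was not counted, estimate the difference at B3LYP-D3(BJ)/def2-SVP by the one at B3LYP/def2-SVP; eight times out of ten the two lie within 1.5 kcal/mol; the lower member stays the lower in 24 of 28 pairs that can be ranked; a difference changes by 0.5 kcal/mol in the median, a reaction energy on its own shifts by 7.7 kcal/mol: at least twice as much; the 1.5 kcal/mol reflects how the differences scatter, not how accurate either level is. This pair's own difference changes by 1.9 kcal/mol between the two settings, outside the rule's 1.5 kcal/mol; at B3LYP/def2-SVP no lower member can be named, while at B3LYP-D3(BJ)/def2-SVP the benzyl member lies lower.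

How often such an estimate holds was counted on some computed cases of the class; for further cases it may hold less often.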